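`c1ccc([C:1]#[N+:7][S-:8])cc1.C[C:4]#[C:2]CO`

Let us write down what has to be made and what has to be broken. C1-C2 and S8-C4 are the two new bonds, and the whole change stands in `c1ccc([C:1]#[N+:7][S-:8])cc1.C[C:4]#[C:2]CO>>C[c:4]1[s:8][n:7][c:1](-c2ccccc2)[c:2]1CO`. Nothing is drawn as breaking: every pair of atoms bonded in the two reactants stays bonded in the product.

As drawn, from left to right, this step is a 1,3-dipolar cycloaddition of a nitrile sulfide to an alkyne.

Let us walk round the drawing. In the nitrile sulfide, C1 carries the phenyl ring and is bonded to N7, and N7 is bonded to S8, with a formal plus on N7 and a formal minus on S8. In the alkyne, C4 carries the methyl group and C2 carries the hydroxymethyl group. C1-N7 is drawn as a triple bond, and C2-C4 is drawn as a triple bond too; in the product each of them is a bond of the new ring.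

That ring has five members. Going round it we meet S8, N7, C1, C2 and C4, and then S8 again. The phenyl ring stays on C1, the hydroxymethyl group on C2 and the methyl group on C4, so the new bond to sulfur ends at the methyl-bearing carbon, and the new bond from C1 ends at the carbon bearing the hydroxymethyl group.

Before we put any height on the board, energies are given in electronic energy at B3LYP-D3(BJ)/def2-SVP in the gas phase and a barrier is counted from the complex of the two partners, unless something else is named. For the bonds, bond orders are Wiberg bond orders in the IAO basis and charges are IAO charges. The path runs in one stage.

Where does the transition state lie? The transition state is reached at 23% of the stretch of the path in which the bonds change. We look at C1-C2 and S8-C4 there: the point at 23% of the stretch of the path in which the bonds change has an electronic energy at B3LYP-D3(BJ)/def2-SVP in the gas phase of 16.8 kcal/mol above the complex of the two partners, with 2.31 Å for C1-C2 (bond order 0.23), 2.71 Å for S8-C4 (0.23).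

How high does the transition state stand? The calculation gives a 16.8 kcal/mol barrier in electronic energy above the complex of the two partners at B3LYP-D3(BJ)/def2-SVP in the gas phase, and beside it stands a 19.1 kcal/mol barrier in electronic energy above the complex of the two partners at ωB97M-V/def2-TZVP//B3LYP-D3(BJ)/def2-SVP in the gas phase.

How far have the two forming bonds come there? At the transition state the two forming bonds stand, on average, at 19% of their change in bond order; under 40% counts as early and over 60% as late, so it is early; the per cent of the stretch measures something else, the place on the way.

Then we look at C1-C2 and S8-C4 again: the point at 51% of the stretch of the path in which the bonds change has an electronic energy at B3LYP-D3(BJ)/def2-SVP in the gas phase of 0.2 kcal/mol above the complex of the two partners, with 1.85 Å for C1-C2 (bond order 0.74), 2.43 Å for S8-C4 (0.64).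

The point at 51% of that stretch is not the path's end: its energy stands 69.2 kcal/mol above the minimum at the product end of the path. The step comes with a reaction energy that comes to -69.0 kcal/mol in electronic energy between the minima at the two ends of the path at B3LYP-D3(BJ)/def2-SVP in the gas phase. B3LYP-D3(BJ)/def2-SVP puts this step's reaction energy too high: on the same geometries ωB97M-V/def2-TZVP gives -76.9 kcal/mol.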